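In `C[C:5](=O)[O:9]/[CH:2]=[CH:6]\[C:4](c1ccc(Cl)cc1)=[O:1]>>C[C:5](=O)[O:1]/[C:4](c1ccc(Cl)cc1)=[CH:6]\[CH:2]=[O:9]` the bond to make is O1-C5 and the bond to break is O9-C5. The step drawn here, read from left to right, is a 1,5-shift of an acyl group between the two oxygens of an enol ester of a 1,3-dicarbonyl compound.

The reactant is built on a chain of three carbons, C4, C6 and C2, with an oxygen at each end. At the C4 end, O1 is a ketone oxygen, double-bonded to C4. C4 also carries the para-chlorophenyl group, attached directly through a ring carbon. At the C2 end, O9 is singly bonded to C2 and carries the acetyl group, whose carbonyl carbon is C5. Besides O9, C5 bears a methyl group and its own carbonyl oxygen. C2 and C6 are joined by a double bond, and each of them bears one hydrogen. As drawn, O9 and C4 stand on the same side of that double bond, and C4 and C6 are joined by a single bond.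

C5 is the one atom that changes its oxygen partner: the ester link sits on O9 in the reactant and on O1 in the product. Along the chain, four further bonds change their drawn order. C4-C6 rises to a double bond and C2-O9 rises to a double bond, while O1-C4 drops to a single bond and C6-C2 drops to a single bond. No atom is added or lost, so reactant and product are isomers.

New in the product are an aldehyde at C2, which now bears O9 as its carbonyl oxygen, and an enol ester at C4, which now bears the acetylated O1. As drawn, O1 and C2 stand on the same side of the new double bond.

Barriers from the reactant at its lowest located minimum, in electronic energy, in the gas phase, on geometries optimised at B3LYP-D3(BJ)/def2-SVP. 18.3 kcal/mol at M06-2X/def2-TZVP, 16.2 kcal/mol at ωB97M-V/def2-TZVP: this step's barrier moves by -2.1 kcal/mol between the two. For that change the class's median is -2.2 kcal/mol over 208 steps computed alike; eight of ten lie between -2.6 kcal/mol and -1.7 kcal/mol; this step lies inside that span. For a next step of this class computed alike: add the class's median to the barrier at M06-2X/def2-TZVP and allow for 0.5 kcal/mol: in eight of ten or more of these steps the sum lay that near the barrier at ωB97M-V/def2-TZVP. For this step the sum is 16.1 kcal/mol and the barrier at ωB97M-V/def2-TZVP 16.2 kcal/mol: 0.1 kcal/mol apart, within the allowance; without the median added the miss is 2.1 kcal/mol; this step is one of the 208 steps counted.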